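The forecaster's first thought would be about the ring. I look at `C[CH:8](C)[CH2:7][NH:6][CH2:1]C(=O)O` and follow the same line. H1 sits on C1, the carbon between the nitrogen N6 and the carboxylic acid group. C8 is the branched carbon of the isobutyl group, joined to C7, which is joined to N6. The hydrogen has to travel from C1 to C8. C8-H1 forms, C1-H1 breaks, C8-C7 breaks. What leaves is propane, `C[CH2:8]C`, and what remains is `[CH2:7]=[NH+:6]/[CH:1]=C(/[O-])O`, drawn with a positive nitrogen and a negative oxygen. The reacting atoms C1, N6, C7, C8 and H1 close a ring of five.

The forecaster reasoned that so tight a ring for a hydrogen shift joined to a carbon-carbon cleavage should be electronically disfavoured. It reasoned that the charge-separated fragment would find poor support without a surrounding medium, so that the products should lie high in energy. The forecaster concluded that the barrier would have to stand above that product energy and should be very high. The forecaster inferred that the saddle point should look like the products, with the carbon-carbon bond expected to be stretched a long way and the new bond to hydrogen expected to be close to made. The forecaster judged the transition state to be late. It thought that the acid group and the nitrogen lone pair would help somewhat, but that neither would change the barrier dramatically.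

Now I go through it item by item. I begin with geometry. The new bond to hydrogen is my opening question. The optimised saddle point has C8-H1 measuring 1.46 Å at the transition state, and the same bond ends as C8-H1 measuring 1.10 Å at the product end of the path. On that distance, the blind forecast of 1.40 Å for C8-H1 at the transition state came out 0.06 Å too short, which counts as a hit.

Next, the carbon-carbon bond that must go. It starts as C8-C7 measuring 1.54 Å at the reactant end of the path, and the saddle point shows C8-C7 measuring 2.53 Å at the transition state. The forecast of 2.20 Å for C8-C7 came out 0.33 Å too short.

The bond that gives up the hydrogen deserves a look too. I find C1-H1 measuring 1.10 Å at the reactant end of the path and then C1-H1 measuring 1.35 Å at the transition state.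

Now the energy. A word on conventions: unless something else is named, an energy here is an electronic energy at B3LYP-D3(BJ)/def2-SVP in the gas phase, and a barrier is counted from the minimum at the reactant end of the path. The products come out with a reaction energy of 44.2 kcal/mol in electronic energy between the minima at the two ends of the path at B3LYP-D3(BJ)/def2-SVP in the gas phase. The climb itself is a barrier of 85.9 kcal/mol in electronic energy above the minimum at the reactant end of the path at B3LYP-D3(BJ)/def2-SVP in the gas phase. For the height of the climb, the blind forecast of 76.0 kcal/mol for the barrier in electronic energy above the minimum at the reactant end of the path at B3LYP-D3(BJ)/def2-SVP in the gas phase came out 9.9 kcal/mol too low.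

What remains is where along the path the saddle point sits. I need bond orders for that, and bond orders are Wiberg bond orders in the IAO basis and charges are IAO charges. As to the course, the path runs in one stage. Bond by bond, C8-H1 has made 45% of its change in bond order at the transition state, and C1-H1 has made 47% of its change in bond order. For the cleaving bond, C8-C7 has made 64% of its change in bond order. Over the set, the three forming and breaking bonds have made 52% of their change in bond order on average. Concerning the position, the blind forecast that the transition state would be late does not hold: the saddle point is central. With the geometries unchanged, a better level, ωB97M-V/def2-TZVP, gives this step a barrier of 93.3 kcal/mol and a reaction energy of +51.5 kcal/mol.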